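What happens to the bonds in `COC[N:6]=[N+:4]=[N-:1].CN(C)[CH:8]=[CH2:2]>>COC[N:6]1[N:4]=[N:1][C@@H:8](N(C)C)[CH2:2]1`, and how high is the barrier of this step?

Start with the bonds that have to be made and broken. Two bonds form, N6-C2 and N1-C8. None breaks outright as drawn. N6-N4 drops to a single bond, and C2-C8 drops to a single bond. N4-N1 stands as a double bond in both drawings.

Now look at what carries these bonds. One partner is an organic azide, a chain of three nitrogens. N6 bears the methoxymethyl group, N4 is the middle nitrogen with a formal plus charge, and N1 is the end nitrogen with a formal minus charge. The other partner is an enamine. C8 bears the dimethylamino group and one hydrogen, and C2 is a methylene end with two hydrogens.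

The labels tell us which end meets which. N6 bonds to the methylene end C2, and N1 bonds to C8, the carbon with the dimethylamino group. In the product, the ring runs from N6 through N4, N1, C8 and C2 and back to N6. N6 now has three single bonds, to N4, C2 and the methoxymethyl group. The formal charges of the azide chain are gone from the drawn product. No hydrogen moves, and C8 is a stereocentre in the product, holding hydrogen, the dimethylamino group, N1 and C2. All of these changes belong to the same step, and at its saddle point the reacting atoms form a ring of five atoms.

What does it cost to reach that saddle point?

Each number in a solvent rests on single points at the gas-phase geometries, in electronic energy at B3LYP-D3(BJ)/def2-SVP, and is set against the gas phase; the barrier is counted from the complex of the two partners; up to 0.5 kcal/mol counts as about the same. The calculation finds a barrier of 24.3 kcal/mol in the gas phase. In acetonitrile the conductor-like model lowers the barrier by 0.7 kcal/mol and SMD lowers it by 1.3 kcal/mol. In toluene the conductor-like model lowers the barrier by 0.3 kcal/mol and SMD lowers it by 1.2 kcal/mol: the first counts as about the same as in the gas phase. Between the two solvents in the conductor-like model the barrier differs by 0.4 kcal/mol, which counts as about the same. Charges are IAO charges. The labelled atoms are the three nitrogens N6, N4 and N1 of the azide chain and the two carbons C8 and C2 of the enamine double bond; at them N6-C2 and N1-C8 form, N6-N4 drops to a single bond and C2-C8 drops to a single bond. The labelled atoms bear 0.36 e less charge, whatever its sign, at the transition state than at the reactant end of the path. In every 100 steps computed alike whose labelled atoms bear over 0.10 e less charge, signs aside, at the transition state, acetonitrile in the conductor-like model lowers the barrier in 31, raises it in 32 and leaves it about the same in 37: this step belongs to the 31 with the lower barrier; in SMD acetonitrile lowers this step's barrier.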